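Let us start with what the drawing tells us. The reactant is `C1=CC[C@@H](c2ccccc2)C=C1`, with labels `c1ccc([C@@H:2]2C[CH:8]=[CH:5][CH:1]=[CH:3]2)cc1`. It has a six-membered carbon ring that carries a phenyl group. The phenyl group sits on C2, and C2 also holds the hydrogen H2. On one side C2 is joined to C3, on the other to an unlabelled methylene carbon, and that methylene carbon is joined to C8. Two double bonds are drawn in the ring, C3-C1 and C5-C8, with C1-C5 drawn single between them. The product is `C1=CCCC(c2ccccc2)=C1`.

Now the bookkeeping. H2-C2 breaks and H2-C8 forms. C2-C3 rises to a double bond, and C3-C1 drops to a single bond. C1-C5 rises to a double bond, and C5-C8 drops to a single bond. In the product C2 keeps its phenyl group and now lies on a double bond, while C8 has become a methylene carbon.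

What would we say with only these structures on the board? A forecaster who saw nothing else tried it. The forecaster pictured H2 bridging the two ends of the five-carbon chain in a cyclic arrangement. It reasoned that the ring already stands close to that arrangement, so the cost should lie mainly in partly breaking one bond to hydrogen while the new one only partly pays it back. The forecaster thought that the phenyl group on C2 would ease the departure of H2 and would bring the barrier down somewhat. The forecaster expected the bond to C2 to change ahead of the bond to C8 within a single event. It expected one transition state, no intermediate and no shoulder, so the path should run in one stage. The forecaster judged the transition state to be central.

Now we walk the path from the reactant end. Two conventions go on the board: barriers are counted from the minimum at the reactant end of the path; unless something else is named they are given in electronic energy, in the gas phase, at B3LYP-D3(BJ)/def2-SVP. And by bond order is meant the Wiberg bond order in the IAO basis, by charge the IAO charge.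

We look at H2 and its two carbon partners near the start: 5% into the stretch of the path in which the bonds change, the electronic energy at B3LYP-D3(BJ)/def2-SVP in the gas phase stands at 16.4 kcal/mol above the minimum at the reactant end of the path; H2-C8 is 2.10 Å long (bond order 0.04), H2-C2 is 1.13 Å long (0.85).

Next we ask how high the top is. The calculation finds a 38.6 kcal/mol barrier in electronic energy above the minimum at the reactant end of the path at B3LYP-D3(BJ)/def2-SVP in the gas phase. On the same geometry the second method returns a 41.0 kcal/mol barrier in electronic energy above the minimum at the reactant end of the path at ωB97M-V/def2-TZVP//B3LYP-D3(BJ)/def2-SVP in the gas phase. Concerning that height, the blind forecast of 36.0 kcal/mol for the barrier in electronic energy above the minimum at the reactant end of the path at B3LYP-D3(BJ)/def2-SVP in the gas phase was 2.6 kcal/mol too low.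

Where does the top lie? The blind forecast that the transition state would be central holds: judged by how far the bond changes have come, the transition state is central.

Do the two bonds to H2 change one after the other? As for the sequence, the forecast that H2-C2 would change before H2-C8 along the path stays open: the calculation does not settle it.

About the shape of the path as a whole: the forecast that the path would run in one stage holds: along the path the bonds change in one stage.

Finally we look at the same two distances close to the product end, where H2 should be asked about again at C8 and C2. 94% into the stretch of the path in which the bonds change, the electronic energy at B3LYP-D3(BJ)/def2-SVP in the gas phase stands at 14.5 kcal/mol above the minimum at the reactant end of the path; H2-C8 is 1.14 Å long (bond order 0.86), H2-C2 is 2.01 Å long (0.05).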